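Notes for later, one ring and one bromophenyl group. The reactant is `Brc1ccc([C:3]2=[CH:7][CH2:5][CH:10]=[CH:4][CH2:9]2)cc1`. The bromophenyl group sits on C3, with bromine on the far ring. C3 is tied into the six-membered ring by a double bond to C7 and a single bond to C9. So the aryl group stands right next to C9, one of the two saturated ring carbons. The other saturated carbon is C5, which lies between C7 and C10. The second double bond of the ring joins C10 and C4. C5 and C9 stand opposite each other across the ring, and each carries two hydrogens. One of each pair is named here after its carbon, H5 on C5 and H9 on C9.

The step drawn here, read from left to right, is a loss of dihydrogen from a cyclohexa-1,4-diene to an arene.

What has to happen can be read straight off the drawing. H5-C5 breaks, C9-H9 breaks and H5-H9 forms, which leaves `Brc1ccc(-[c:3]2[cH:7][cH:5][cH:10][cH:4][cH:9]2)cc1` and `[H][H]`. The ring bonds have to change as well. C5-C7, C5-C10, C3-C9 and C9-C4 gain double-bond character. C7-C3 and C4-C10 are the drawn double bonds of the diene, and they go down in order.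

The forecast came from the structures alone. The forecaster reasoned that two carbon-hydrogen bonds had to stretch before the new bond between the hydrogens was strong enough to compensate. It assumed the bromophenyl group would exert only a mild effect, and it judged the bromine too distant to matter. The forecaster concluded that the barrier would be that of the parent elimination with a small perturbation. It reasoned that C5 and C9 were nearly equivalent by local symmetry. The two carbon-hydrogen bonds should therefore lengthen to almost the same extent at the transition state. The forecaster expected H5-H9 to form in step with them. The transition state should lie roughly midway between reactant and product. The path should be a single smooth stage.

Now the path itself, from the reactant end, with two conventions fixed for everything below. First, barriers are counted from the minimum at the reactant end of the path; unless something else is named they are given in electronic energy, in the gas phase, at B3LYP-D3(BJ)/def2-SVP. Second, by bond order is meant the Wiberg bond order in the IAO basis, by charge the IAO charge.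

The things to watch are the three bonds to hydrogen: the two that break and the one that forms between H5 and H9. Here is the first stop on the path.

At 2% of the stretch of the path in which the bonds change the electronic energy at B3LYP-D3(BJ)/def2-SVP in the gas phase is 20.7 kcal/mol above the minimum at the reactant end of the path, with H5-H9 at 1.62 Å (bond order 0.04), H5-C5 at 1.15 Å (0.86), C9-H9 at 1.14 Å (0.87).

Next comes the top of the climb. Where does the transition state lie? The transition state lies at 36% of the stretch of the path in which the bonds change. How high is it? The calculation finds a 46.0 kcal/mol barrier in electronic energy above the minimum at the reactant end of the path at B3LYP-D3(BJ)/def2-SVP in the gas phase. Right beside it stands a 49.3 kcal/mol barrier in electronic energy above the minimum at the reactant end of the path at ωB97M-V/def2-TZVP//B3LYP-D3(BJ)/def2-SVP in the gas phase.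

On the height of the climb, the blind forecast of 45.0 kcal/mol for the barrier in electronic energy above the minimum at the reactant end of the path at B3LYP-D3(BJ)/def2-SVP in the gas phase came out 1.0 kcal/mol too low, which counts as a hit.

The blind forecast that the transition state would be central holds: judged by how far the bond changes have come, the transition state is central.

What about the two breaking bonds, one against the other? Along the path H5-C5 and C9-H9 change together. At the saddle point itself, at the transition state, H5-C5 and C9-H9 are about equally far along. The midpoints of all three bonds to hydrogen are worth writing down too. H5-C5 is half changed at 35% of the stretch of the path in which the bonds change, and C9-H9 is half changed at 36% of that stretch. H5-H9 is half changed at 40% of that stretch.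

Turning to how the new bond H5-H9 stands against the breaking pair: the blind forecast that the two bonds would change together along the path is left without a verdict here.

As for the shape of the whole profile, the forecast that the path would run in one stage holds: the path has a single stage.

One more stop past the saddle point, with the same three bonds to read.

At 50% of the stretch of the path in which the bonds change the electronic energy at B3LYP-D3(BJ)/def2-SVP in the gas phase is 42.7 kcal/mol above the minimum at the reactant end of the path, with H5-H9 at 0.89 Å (bond order 0.66), H5-C5 at 1.67 Å (0.25), C9-H9 at 1.66 Å (0.26).

The point at 50% of that stretch is not the path's end: its energy stands 45.6 kcal/mol above the minimum at the product end of the path. The calculation gives a -2.9 kcal/mol reaction energy in electronic energy between the minima at the two ends of the path at B3LYP-D3(BJ)/def2-SVP in the gas phase.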